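Start with the drawing: `CCC[C@@H:1]([CH2:5]C)[O:2][C:4](SC)=[S:7]>>CCC/[CH:1]=[CH:5]/C.CS[C:4](=[O:2])[SH:7]`. On the left, C1 carries a propyl chain and the oxygen O2. Next door, C5 carries a methyl group and the hydrogen H5. O2 is tied to C4, and C4 carries a methylthio group and the sulfur S7, drawn with a double bond. Across the arrow, H5-S7 forms, while H5-C5 and C1-O2 break. C5-C1 rises to a double bond, O2-C4 rises to a double bond, and C4-S7 drops to a single bond. At the transition state the reacting atoms form a ring of six atoms. As drawn, from left to right, this step is a Chugaev elimination.

The forecaster reasoned that sulfur was a soft and poor base and that the hydrogen transfer would cost a good deal. The forecaster thought that trading a carbon-sulfur double bond for a much stronger carbon-oxygen double bond would help the transition state as it develops. It expected the emerging disubstituted double bond to lower the barrier somewhat. The forecaster reasoned that losing two bonds for one new single bond and one new pi bond would be uphill on its own. It expected the new carbonyl and the conjugation in the product to recover most of that. The forecaster concluded that the step would end uphill of the reactant.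

Now to the calculation: what follows is electronic energy at ωB97M-V/def2-TZVP on geometries from B3LYP-D3(BJ)/def2-SVP in the gas phase, with each barrier counted from the reactant at its lowest located minimum, wherever nothing else is named. How high is the climb to the saddle point? The calculation finds a 41.3 kcal/mol barrier above the reactant at its lowest located minimum, in electronic energy at ωB97M-V/def2-TZVP//B3LYP-D3(BJ)/def2-SVP in the gas phase. Concerning that climb, the blind forecast of 35.0 kcal/mol for the barrier in electronic energy above the reactant at its lowest located minimum at ωB97M-V/def2-TZVP//B3LYP-D3(BJ)/def2-SVP in the gas phase came out 6.3 kcal/mol too low.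

Next, only the method varies: with the saddle point and the minima on both sides kept as optimised at B3LYP-D3(BJ)/def2-SVP, the barrier in electronic energy above the reactant at its lowest located minimum in the gas phase comes to 35.1 kcal/mol at B3LYP-D3(BJ)/def2-SVP, 35.9 kcal/mol at B3LYP/6-31G(d), 41.8 kcal/mol at M06-2X/6-311+G(d,p), 37.8 kcal/mol at PBE0-D3(BJ)/def2-SVP and 41.3 kcal/mol at ωB97M-V/def2-TZVP. Three of these settings can be read one at a time against the method that made the geometries. Set against B3LYP-D3(BJ)/def2-SVP, B3LYP/6-31G(d)//B3LYP-D3(BJ)/def2-SVP moves the barrier, counted from the reactant at its lowest located minimum, by 0.8 kcal/mol: the two values count as about the same; both barriers are in electronic energy in the gas phase. In the second comparison, set against B3LYP-D3(BJ)/def2-SVP, M06-2X/6-311+G(d,p)//B3LYP-D3(BJ)/def2-SVP raises the barrier, counted from the reactant at its lowest located minimum, by 6.7 kcal/mol; both barriers are in electronic energy in the gas phase. In the third, set against B3LYP-D3(BJ)/def2-SVP, PBE0-D3(BJ)/def2-SVP//B3LYP-D3(BJ)/def2-SVP raises the barrier, counted from the reactant at its lowest located minimum, by 2.7 kcal/mol; both barriers are in electronic energy in the gas phase.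

Last comes the surrounding medium. At B3LYP-D3(BJ)/def2-SVP, in electronic energy, a conductor-like polarizable continuum model of acetonitrile in place of the gas phase lowers the barrier, counted from the reactant at its lowest located minimum, by 2.5 kcal/mol. Beside that, at B3LYP-D3(BJ)/def2-SVP, in electronic energy, the SMD (solvation model based on density) continuum model of acetonitrile in place of the gas phase lowers the barrier, counted from the reactant at its lowest located minimum, by 2.5 kcal/mol. Turning to the other solvent, at B3LYP-D3(BJ)/def2-SVP, in electronic energy, a conductor-like polarizable continuum model of toluene in place of the gas phase lowers the barrier, counted from the reactant at its lowest located minimum, by 1.3 kcal/mol. To complete the set, at B3LYP-D3(BJ)/def2-SVP, in electronic energy, the SMD (solvation model based on density) continuum model of toluene in place of the gas phase lowers the barrier, counted from the reactant at its lowest located minimum, by 1.2 kcal/mol.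

That leaves where the step leads. The path ends with a 4.5 kcal/mol reaction energy between the minima at the two ends of the path, in electronic energy at ωB97M-V/def2-TZVP//B3LYP-D3(BJ)/def2-SVP in the gas phase. The same minima show a 4.5 kcal/mol reaction energy between the minima at the two ends of the path, in electronic energy at B3LYP-D3(BJ)/def2-SVP in the gas phase. Another count gives a 13.5 kcal/mol reaction energy between the separate, relaxed molecules of the two sides, in electronic energy at ωB97M-V/def2-TZVP//B3LYP-D3(BJ)/def2-SVP in the gas phase. The blind forecast of 4.0 kcal/mol for the reaction energy in electronic energy between the separate, relaxed molecules of the two sides at ωB97M-V/def2-TZVP//B3LYP-D3(BJ)/def2-SVP in the gas phase came out 9.5 kcal/mol too low.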